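Which bonds have to be made and broken in `O=[c:2]1[o:7][c:5](-c2cccc(-c3ccc(F)cc3)c2)[n:8][s:6]1>>O=[C:2]=[O:7].Fc1ccc(-c2cccc([C:5]#[N+:8][S-:6])c2)cc1`, and what does its barrier come to?

Two bonds have to break, C5-O7 and S6-C2, and no bond forms between atoms that were apart; the other two changes are changes of bond order, at C5-N8 and at C2-O7. As drawn, from left to right, this step is a loss of carbon dioxide from a 1,3,4-oxathiazol-2-one to a nitrile sulfide.

Take the reactant as drawn. It is one molecule with a five-membered ring, and the ring atoms run C2, O7, C5, N8, S6 and back to C2. C2 is the carbonyl carbon: it bears an exocyclic oxygen and stands between the ring oxygen O7 and the ring sulfur S6. C5 stands between O7 and N8, and it is the one ring atom with a carbon substituent. That substituent is a phenyl ring, which carries a second phenyl ring at its meta position; the second ring has a fluorine para to the bond between the two rings. N8 and S6 carry nothing beyond their ring bonds.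

Breaking C5-O7 and S6-C2 opens the ring at two places and gives two fragments. One holds C2, O7 and the exocyclic oxygen: C2-O7 rises to a double bond, C2 now bears two double bonds, and this fragment is carbon dioxide. The other is an open chain of C5, N8 and S6 on the same substituent: C5-N8 is drawn as a triple bond, N8 bears a formal positive charge, and S6 bears a formal negative charge.

Barriers from the reactant at its lowest located minimum, in electronic energy, in the gas phase, on geometries optimised at B3LYP-D3(BJ)/def2-SVP. -0.7 kcal/mol: by so much this step's barrier moves from B3LYP-D3(BJ)/def2-SVP, 33.7 kcal/mol, to B3LYP-D3(BJ)/def2-TZVP, 33.0 kcal/mol. Eight of ten of the 170 steps of its class computed alike show a move between -1.0 kcal/mol and -0.3 kcal/mol, with a median of -0.6 kcal/mol: this step lies inside that span. The barrier at B3LYP-D3(BJ)/def2-SVP with the class's median added came within 0.4 kcal/mol of the barrier at B3LYP-D3(BJ)/def2-TZVP in eight of ten or more of these steps: allow for as much on a next step of the class. For this step the sum is 33.1 kcal/mol and the barrier at B3LYP-D3(BJ)/def2-TZVP 33.0 kcal/mol: 0.1 kcal/mol apart, within the allowance; with nothing added the two barriers lie 0.7 kcal/mol apart; this step is one of the 170 steps counted. With the geometries unchanged, a better level, ωB97M-V/def2-TZVP, gives this step a barrier of 41.3 kcal/mol.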